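`Cl[C:9]1=[CH:5][CH:6]=[CH:1]C1.COC(=O)[CH:2]=[CH2:8]`

The forecaster thought first of a six-membered ring closing between two molecules. One is a five-membered carbocycle with two conjugated double bonds and a chlorine on C9. The other is an acrylic ester whose ester group stands on C2 and whose other alkene carbon, C8, is a bare methylene end. As drawn, C9-C8 forms and C1-C2 forms, C5-C6 rises to a double bond while C9-C5, C6-C1 and C2-C8 drop to single bonds, and the product is a bicycle with the chlorine at a bridgehead.

How long would each new bond be at the saddle point? The forecaster reasoned that the ester group makes C2 the end of the alkene that bonds most tightly (a mistake, since the ester makes the far carbon, C8, the electrophilic end), and hence that C8 would trail. It reasoned that the chlorine makes bonding at C9 costlier and makes C9 a poorer nucleophile than C1, so the bond at C9 should be the stretched one. On its mistaken view of the ester, the forecaster concluded that both effects push the same way, so the difference between the two lengths should be amplified.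

How high would the barrier be? The forecaster judged the parent ring with an acrylate to be an easy case. It expected the chlorine to take away some reactivity, so the barrier should come out somewhat above that of the parent.

Where on the path would the saddle point lie? The forecaster pictured forming bonds still long against their product values and a ring only partly distorted, and it guessed an early transition state.

Now the names that the calculation uses: partner A is `Cl[C:9]1=[CH:5][CH:6]=[CH:1]C1`, which bears C1, C5, C6 and C9, and partner B is `[CH2:8]=[CH:2]C(=O)OC`, which bears C2 and C8. The reacting atoms form a ring of six atoms at the saddle point, in the endo arrangement, with the ester carbonyl group s-cis to the C2-C8 double bond, and the path runs in one stage. The optimised structure has a single imaginary frequency of 456i cm-1.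

The bond at the chlorine-bearing carbon comes next. The saddle point shows a C9-C8 distance of 2.11 Å at the transition state, against a C9-C8 distance of 1.56 Å at the product end of the path. The blind forecast of 2.62 Å for C9-C8 at the transition state came out 0.51 Å too long.

Then the bond at the ester-bearing carbon. Here the optimised geometry has a C1-C2 distance of 2.35 Å, and the same contact ends as a C1-C2 distance of 1.58 Å at the product end of the path. On this length, the blind forecast of 2.20 Å for C1-C2 at the transition state came out 0.15 Å too short, which counts as a hit.

What does it cost to reach this geometry? A word on conventions is needed here: energies are given in electronic energy at ωB97M-V/def2-TZVP//B3LYP-D3(BJ)/def2-SVP in the gas phase, unless something else is named, and a barrier is counted from the separated molecules. With the geometry's own method one finds a barrier in electronic energy above the separated molecules at B3LYP-D3(BJ)/def2-SVP in the gas phase that comes to 7.2 kcal/mol. Split into parts, the electronic distortion energy of partner A at B3LYP-D3(BJ)/def2-SVP in the gas phase, 17.7 kcal/mol, is larger than that of partner B, 7.9 kcal/mol. Against these stands an electronic interaction energy of -18.5 kcal/mol between the two distorted partners at the transition state at B3LYP-D3(BJ)/def2-SVP in the gas phase. The refined energy yields a barrier in electronic energy above the separated molecules at ωB97M-V/def2-TZVP//B3LYP-D3(BJ)/def2-SVP in the gas phase that comes to 12.7 kcal/mol. The blind forecast of 14.0 kcal/mol for the barrier in electronic energy above the separated molecules at ωB97M-V/def2-TZVP//B3LYP-D3(BJ)/def2-SVP in the gas phase came out 1.3 kcal/mol too high, which counts as a hit.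

The product side is reached with a reaction energy in electronic energy between the separate, relaxed molecules of the two sides at ωB97M-V/def2-TZVP//B3LYP-D3(BJ)/def2-SVP in the gas phase that comes to -32.3 kcal/mol.

How far have the bonds come at the saddle point? For this question charges are IAO charges and bond orders are Wiberg bond orders in the IAO basis, at B3LYP-D3(BJ)/def2-SVP. By that measure C9-C8 has made 44% of its change in bond order at the transition state, and C1-C2 has made 31% of its change in bond order. On average the two forming bonds stand at 37% of their change in bond order. As for the position of the saddle point on the path, the blind forecast that the transition state would be early holds: this is an early transition state.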